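The bonds to be made and broken in `C1COC([C@H:9]2[O:1][O:8][O:2][CH2:7]2)O1>>[O:2]=[CH2:7].C1COC(/[CH:9]=[O+:1]\[O-:8])O1` are these: C9-C7 breaks, O8-O2 breaks, C9-O1 rises to a double bond, and O2-C7 rises to a double bond.

The step drawn here, read from left to right, is a cycloreversion of a primary ozonide to a carbonyl oxide and a carbonyl compound.

What is the reactant? The reactant `C1COC([C@@H]2COOO2)O1` is a neutral molecule of two five-membered rings, joined by one carbon-carbon single bond. Its labels are set out in `C1COC([C@H:9]2[O:1][O:8][O:2][CH2:7]2)O1`. One ring runs C9, O1, O8, O2, C7 and back to C9. It holds three oxygen atoms in an unbroken chain, with O8 in the middle, and its two carbon atoms, C9 and C7, are bonded to each other.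

What sits on the two carbon atoms of that ring? C7 is a methylene end and bears two hydrogens. C9 bears one hydrogen and the second ring, and its configuration is drawn as defined. The second ring holds two oxygen atoms and three carbon atoms. Its carbon between the two oxygens is the atom bonded to C9, and two methylene groups complete it. All bonds of this second ring stand unchanged in the reaction as drawn.

How does the chain of atoms divide? Two cuts in one five-membered ring leave two pieces: C7 with O2, and C9 with O1 and O8.

What does each product bear? The smaller product, `[CH2:7]=[O:2]`, is formaldehyde: C7 still carries its two hydrogens, and O2 is a terminal carbonyl oxygen. The other product, `[O-:8]/[O+:1]=[CH:9]\C1OCCO1`, keeps the hydrogen and the intact second ring on C9. Its new feature is a chain of C9, O1 and O8, with a formal positive charge on O1 and a formal negative charge on the terminal O8.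

B3LYP-D3(BJ)/def2-SVP, gas phase, for energies, geometries and harmonic frequencies alike; in this class one molecule passes through the saddle point, and both barriers count from the reactant at its lowest located minimum.

Vibrations keep half a quantum each even at absolute zero: the zero-point energy; its change on the way to the saddle point goes into the barrier.

19.7 kcal/mol in electronic energy, 17.2 kcal/mol with zero-point energy: a correction of -2.5 kcal/mol.

In the 32 reactions counted for this class the median correction is -2.0 kcal/mol, four in five from -2.3 kcal/mol to -1.8 kcal/mol.

What to try on a further reaction of the class: take off 2.0 kcal/mol, allow a margin of 0.3 kcal/mol; at least four cases in five stayed inside that.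

19.7 kcal/mol less 2.0 kcal/mol leaves 17.7 kcal/mol; computed: 17.2 kcal/mol; the gap, 0.5 kcal/mol, lies outside the margin.

How often such an estimate holds was counted on some computed cases of the class; for further cases it may hold less often.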